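`C[C-:1]([CH:9]=[CH2:6])[N+:4](c1ccoc1)=[CH2:5]`

Look at the structures as drawn, and start with C1: it carries a methyl group, a vinyl group made of C9 and C6, and N4, and it bears the formal negative charge. N4 bears the formal positive charge, and besides C1 it holds a furan ring and a double bond to the methylene end C5. Here is the reaction as drawn: `C[C-:1]([CH:9]=[CH2:6])[N+:4](c1ccoc1)=[CH2:5]>>C[C:1]1=[CH:9][CH2:6][CH2:5][N:4]1c1ccoc1`. As drawn, from left to right, this step is a 1,5-electrocyclisation of a C-vinyl azomethine ylide.

What has to happen? The end of the vinyl group, C6, has to meet the methylene end, and the new bond C5-C6 forms. Count around the product and you find a five-membered ring with nitrogen in it. What else does the drawing ask for? C1-C9 rises to a double bond, C9-C6 drops to a single bond, and N4-C5 drops to a single bond. The product is drawn with no formal charges.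

So what do you want to know? How high is the barrier, how much energy does the closure release, and how far do these numbers differ from level to level? Keep one thing in mind: the saddle point and the minima on both sides were optimised at B3LYP-D3(BJ)/def2-SVP, and every other level is a single point on those geometries.

What follows is electronic energy at B3LYP-D3(BJ)/def2-SVP in the gas phase, with each barrier counted from the reactant at its lowest located minimum, wherever nothing else is named. The calculation gives the step a barrier of 10.5 kcal/mol in electronic energy above the reactant at its lowest located minimum at B3LYP-D3(BJ)/def2-SVP in the gas phase. The closure comes with a -42.4 kcal/mol reaction energy in electronic energy between the reactant and the product, each at its lowest located minimum at B3LYP-D3(BJ)/def2-SVP in the gas phase.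

Take B3LYP/6-31G(d) next. Here the step has a barrier of 10.0 kcal/mol in electronic energy above the reactant at its lowest located minimum at B3LYP/6-31G(d)//B3LYP-D3(BJ)/def2-SVP in the gas phase, and it carries a -43.9 kcal/mol reaction energy in electronic energy between the reactant and the product, each at its lowest located minimum at B3LYP/6-31G(d)//B3LYP-D3(BJ)/def2-SVP in the gas phase. From B3LYP-D3(BJ)/def2-SVP to B3LYP/6-31G(d)//B3LYP-D3(BJ)/def2-SVP the barrier, counted from the reactant at its lowest located minimum, moves by 0.5 kcal/mol: the two values count as about the same; both barriers are in electronic energy in the gas phase.

Now turn to ωB97X-D/def2-SVP, which keeps the basis set of the geometry's own level. What do you get? The step shows a barrier of 9.3 kcal/mol in electronic energy above the reactant at its lowest located minimum at ωB97X-D/def2-SVP//B3LYP-D3(BJ)/def2-SVP in the gas phase, and with it a -51.2 kcal/mol reaction energy in electronic energy between the reactant and the product, each at its lowest located minimum at ωB97X-D/def2-SVP//B3LYP-D3(BJ)/def2-SVP in the gas phase. From B3LYP-D3(BJ)/def2-SVP to ωB97X-D/def2-SVP//B3LYP-D3(BJ)/def2-SVP the barrier, counted from the reactant at its lowest located minimum, falls by 1.2 kcal/mol; both barriers are in electronic energy in the gas phase.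

Now the basis set changes, and the level is ωB97X-D/6-311+G(d,p). On the same structures you find a barrier of 9.6 kcal/mol in electronic energy above the reactant at its lowest located minimum at ωB97X-D/6-311+G(d,p)//B3LYP-D3(BJ)/def2-SVP in the gas phase, and beside it a -48.7 kcal/mol reaction energy in electronic energy between the reactant and the product, each at its lowest located minimum at ωB97X-D/6-311+G(d,p)//B3LYP-D3(BJ)/def2-SVP in the gas phase. From B3LYP-D3(BJ)/def2-SVP to ωB97X-D/6-311+G(d,p)//B3LYP-D3(BJ)/def2-SVP the barrier, counted from the reactant at its lowest located minimum, moves by 0.9 kcal/mol: the two values count as about the same; both barriers are in electronic energy in the gas phase.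

That leaves ωB97M-V/def2-TZVP. What stands there? The computed step has a barrier of 9.0 kcal/mol in electronic energy above the reactant at its lowest located minimum at ωB97M-V/def2-TZVP//B3LYP-D3(BJ)/def2-SVP in the gas phase, and it carries a -49.2 kcal/mol reaction energy in electronic energy between the reactant and the product, each at its lowest located minimum at ωB97M-V/def2-TZVP//B3LYP-D3(BJ)/def2-SVP in the gas phase. From B3LYP-D3(BJ)/def2-SVP to ωB97M-V/def2-TZVP//B3LYP-D3(BJ)/def2-SVP the barrier, counted from the reactant at its lowest located minimum, falls by 1.5 kcal/mol; both barriers are in electronic energy in the gas phase.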